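The question: how far along its path does the saddle point of this ring closure lie, and where does that place the step among others of its class? The path starts at an open chain, before any bond has started to change. That reactant is `FC(F)(F)c1ccc([C:4]#[N+:8][N-:1][C:6](c2ccccc2)=[O:2])cc1`, and the path ends at `FC(F)(F)c1ccc(-[c:4]2[o:2][c:6](-c3ccccc3)[n:1][n:8]2)cc1`. The step drawn here, read from left to right, is a ring closure of an N-acyl nitrile imine to a 1,3,4-oxadiazole.

The reacting atoms of the reactant are C4, N8, N1, C6 and O2, and they form an open chain. C4 is joined to N8 by a triple bond, and N8 carries a formal positive charge. N1 carries a formal negative charge and has single bonds to N8 and C6. C6 is a carbonyl carbon with a double bond to O2, and O2 is the terminal atom of the chain.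

Two aryl groups flank this chain. C4 bears a phenyl ring with a trifluoromethyl group para to C4. C6 bears an unsubstituted phenyl ring. N1 and N8 carry no substituent, and O2 has C6 as its sole neighbour.

The two ends of the chain, C4 and O2, are the atoms that meet. C4-O2 forms, and it is the one new bond of the step. No bond is drawn as breaking, no group leaves and no hydrogen atom moves, so the product is an isomer of the reactant. C6-O2 drops to a single bond. N1-C6 rises to a double bond. C4-N8, a triple bond in the reactant, is a double bond in the ring of the product.

The ring of the product has five atoms: C4, O2, C6, N1 and N8. O2 now has two neighbours, C4 and C6. C4 has three neighbours, namely N8, O2 and a carbon of its aryl ring. C6 has three neighbours on both sides of the arrow, namely O2, N1 and a carbon of its phenyl ring. Both aryl groups stay in place on C4 and C6, and the product carries no formal charges.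

At B3LYP-D3(BJ)/def2-SVP in the gas phase: electronic energies, counted from the minimum at the reactant end of the path; a bond's progress is the share made of its change in Wiberg bond order between the path's two ends. 6.3 kcal/mol is the barrier, -32.9 kcal/mol the reaction energy. The saddle point in numbers: C4-O2 2.31 Å (bond order 0.21). At the saddle point the forming bond has come 16% of its way; its class, 44 steps computed alike, has a median of 16%, with eight of ten from 16% to 17%: this step lies at the lower edge of that span, within a point of its end. Of these steps the half with a reaction energy of -31.9 kcal/mol or under has its saddle points at a median of 16%, the other half at 17%: within a point of each other: in this class the two halves do not part; this step is of the more downhill half. Three classes computed alike, in the order of their median reaction energies, each with that median and with the median of how far the bonds have come at its saddle points: this step's own class, 44 steps: -31.9 kcal/mol, 16%; 153 steps of the kind a hetero-Diels-Alder reaction of a heterodiene with an alkene: -28.7 kcal/mol, 36%; 75 steps of the kind a 1,3-dipolar cycloaddition of nitrous oxide to an alkene: +0.9 kcal/mol, 42%. In this step's class the bonds have come within one point of the class's median in eight of ten or more of the steps: so much to allow for on a next step of the class. With the geometries unchanged, a better level, ωB97M-V/def2-TZVP, gives this step a reaction energy of -42.0 kcal/mol. At ωB97M-V/def2-TZVP the median reaction energy for this step's class would be about -41 kcal/mol in place of -31.9 kcal/mol. At ωB97M-V/def2-TZVP the median reaction energy for the 1,3-dipolar cycloaddition of nitrous oxide to an alkene would be about -5 kcal/mol in place of +0.9 kcal/mol, so over half of the steps counted for it are downhill, not uphill.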